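Bonds have to be made and broken in the step `C/[CH:7]=[C:6](\O)[C:5](=O)[CH:2]=O>>C[C@@H:7]1[C:5](=O)[C@@:6]1(O)[CH:2]=O`: C5-C7 forms, C6-C2 forms, and C5-C2 breaks. Steps of two public data sets, computed anew, with the same pattern of forming, breaking and order-changing bonds between the same elements make up its class.

What is the reactant? It is an open chain of five carbon atoms and three oxygen atoms, `C/[CH:7]=[C:6](\O)[C:5](=O)[CH:2]=O`, with no formal charge. A methyl group stands at one end, on C7, which also bears one hydrogen. C7 is joined by a double bond to C6, and C6 bears a hydroxy group, so this end of the chain is an enol. C5 comes next, a ketone carbon with its doubly bonded oxygen. C2 ends the chain as an aldehyde carbon, bearing one hydrogen and its own doubly bonded oxygen. Two carbonyl groups thus stand side by side, on C5 and C2, next to the enol carbon C6.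

Which atom loses a partner, and which gains one? C5-C2 breaks, and C6-C2 forms. The formyl group, C2 with its hydrogen and oxygen, is bound to C5 in the reactant and to C6 in the product.

What becomes of the double bond? C6-C7 drops to a single bond, and C5-C7 forms. C5 and C6 stay bonded to each other throughout.

What is the product? The product, `C[C@@H:7]1[C:5](=O)[C@@:6]1(O)[CH:2]=O`, is a cyclopropanone, an isomer of the reactant, with a three-membered ring of C5, C6 and C7. C5 is the carbonyl carbon of the ring. C6 now bears the hydroxy group and the formyl group, C7 the methyl group and one hydrogen, and both are stereocentres as drawn.

What shape do the reacting atoms take between the two? At the saddle point they form a ring of four atoms.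

Gas phase, electronic energies, barriers from the minimum at the reactant end of the path; the geometries come from B3LYP-D3(BJ)/def2-SVP. This step's barrier reads 77.2 kcal/mol at B3LYP/def2-SVP and 77.3 kcal/mol at B3LYP-D3(BJ)/def2-SVP, a move by +0.1 kcal/mol. The class's own record, 256 steps computed alike: a median move of -0.5 kcal/mol, eight of ten from -1.8 kcal/mol to +0.2 kcal/mol: this step lies inside that span. The class's median move, -0.5 kcal/mol, is small: what counts on a next step of this class computed alike is the allowance: the barrier at B3LYP/def2-SVP with the median added came within 1.3 kcal/mol of the barrier at B3LYP-D3(BJ)/def2-SVP in eight of ten or more of these steps. On this step itself 77.2 kcal/mol with the median added gives 76.7 kcal/mol, 0.6 kcal/mol from the 77.3 kcal/mol at B3LYP-D3(BJ)/def2-SVP: within that allowance; taken as it is, the barrier at B3LYP/def2-SVP misses that at B3LYP-D3(BJ)/def2-SVP by 0.1 kcal/mol; this step is itself among the 256 steps counted.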